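`C[C:4](=[O:1])[CH:8]=[C:7]=[O:9].CCOC(=O)[C:10]#[CH:3]`

The two bonds to make are O1-C10 and C7-C3, in this reaction: `C[C:4](=[O:1])[CH:8]=[C:7]=[O:9].CCOC(=O)[C:10]#[CH:3]>>CCOC(=O)[c:10]1[o:1][c:4](C)[cH:8][c:7](=[O:9])[cH:3]1`. As drawn, from left to right, this step is a [4+2] cycloaddition of an alpha-oxoketene with an alkyne to a 4H-pyran-4-one.

Take the partners one at a time. The ketene partner, `C[C:4](=[O:1])[CH:8]=[C:7]=[O:9]`, is a chain of four carbons. A methyl group sits on C4, and C4 carries the ketone oxygen O1. C8 stands between the two carbonyl carbons and bears one hydrogen. C7 is the ketene carbon, double-bonded to both C8 and O9. The alkyne, `CCOC(=O)[C:10]#[CH:3]`, is a terminal one. C3 is the end carbon and bears one hydrogen, while C10 is the inner carbon and bears the ethyl ester group.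

Each partner brings two reacting ends. On the ketene partner these are O1 and C7, with C4 and C8 between them. On the alkyne they are C10 and C3. The new bond O1-C10 joins the ketone oxygen to the alkyne carbon that holds the ester group. The new bond C7-C3 joins the ketene carbon to the alkyne carbon that holds the hydrogen. Drawn out, the product `CCOC(=O)[c:10]1[o:1][c:4](C)[cH:8][c:7](=[O:9])[cH:3]1` has a six-membered ring that runs O1, C4, C8, C7, C3, C10 and back to O1.

Inside that ring the old bonds change as well. O1-C4 drops to a single bond, and O1 becomes the ring oxygen. C4-C8 rises to a double bond. C8-C7 drops to a single bond. C10-C3 goes from the triple bond of the alkyne to a double bond in the ring. C7-O9 is drawn double on both sides, and in the product it is the ring ketone at C7.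

As for what the reacting atoms carry, the ester group sits directly on C10, which is bonded to O1 in the product. The methyl group stands on C4, the neighbour of O1 on its other side. C3 and C8 each keep one hydrogen, and these two carbons flank C7 in the ring.

Counted from the complex of the two partners, the energies are electronic, at B3LYP-D3(BJ)/def2-SVP in the gas phase; how far a bond has come is measured by the share made of its change in Wiberg bond order from end to end of the path. The barrier comes to 21.9 kcal/mol, the reaction energy to -59.6 kcal/mol. The saddle point has O1-C10 at 2.20 Å (bond order 0.18) and C7-C3 at 2.05 Å (bond order 0.35). 25%: so far, on the mean, the two forming bonds have come at the saddle point; over 286 steps of the class, computed alike, the median is 24%, and the middle eight tenths run from 15% to 27%: this step lies inside that span. Of these steps the half with a reaction energy of -58.4 kcal/mol or under has its saddle points at a median of 23%, the other half at 25%: in this class the bonds have come less far at the saddle points of the more downhill steps; this step is of the more downhill half. Three classes computed alike, in the order of their median reaction energies, each with that median and with the median of how far the bonds have come at its saddle points: this step's class, 286 steps: -58.4 kcal/mol, 24%; a [2+2] cycloaddition of two ketenes to a 4-alkylidene beta-lactone (the diketene type), 251 steps: -30.7 kcal/mol, 33%; a loss of carbon dioxide from a 4-alkylidene beta-lactone to an allene, 39 steps: -3.5 kcal/mol, 61%. Over the steps of this step's class the bond in O1-C10's place is the further along at the saddle point in 0 of every 100, the one in C7-C3's place in 66; in 34 the two are level or no call can be made; in this step C7-C3 is the further along. A next step of this step's class has 9 points to allow for around the class's median: eight of ten or more of its steps keep within that; less far the more downhill that next step is.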